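`CC(=O)O/[CH:8]=[CH:2]\[CH:6]=[CH2:9].FC(F)[CH:7]=[O:5]`

One group changes between these two reactions: the oxygen substituent on C8 of the diene is an acetoxy group in one member and a methoxy group in the other. Nothing else differs. The acetoxy case is drawn as `CC(=O)O/[CH:8]=[CH:2]\[CH:6]=[CH2:9].FC(F)[CH:7]=[O:5]>>CC(=O)O[C@H:8]1[CH:2]=[CH:6][CH2:9][O:5][C@H:7]1C(F)F`, and the methoxy member starts from the diene `C=C/C=C\OC` and the same aldehyde, `O=CC(F)F`.

Read the drawing. C8 and C9 are the two ends of the diene, C7 is the aldehyde carbon and O5 the aldehyde oxygen. Two bonds form, C8-C7 and C9-O5, so a six-membered ring closes. Inside that ring C2-C6 rises to a double bond, while C8-C2 and C6-C9 drop to single bonds, and C7-O5 drops to a single bond as well. The changed group therefore sits directly on an atom that gains a bond, and C9 lies at the other end of the diene.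

That leaves several open questions for a chemist choosing between the two dienes. Does the swap on C8 move the barrier, and by how much? What happens to the new bond at C8? What happens at C9, away from the group? Where does each reaction end?

Start with the barrier. What follows is electronic energy at ωB97M-V/def2-TZVP on geometries from B3LYP-D3(BJ)/def2-SVP in the gas phase, with each barrier counted from the separated molecules, wherever nothing else is named. Each member's transition state is the exo one; the endo paths are not compared here. For this pair, from the methoxy member to the acetoxy member the barrier in electronic energy above the separated molecules at ωB97M-V/def2-TZVP//B3LYP-D3(BJ)/def2-SVP in the gas phase goes up by 1.1 kcal/mol, from 26.7 kcal/mol to 27.8 kcal/mol.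

Now the transition states, one bond at a time. Charges are IAO charges and bond orders are Wiberg bond orders in the IAO basis, at B3LYP-D3(BJ)/def2-SVP. The group stands on C8. The bond to look at now is C8-C7. The methoxy member has C8-C7 at 2.09 Å and C9-O5 at 1.99 Å at the transition state of the methoxy member, and the acetoxy member has C8-C7 at 2.09 Å and C9-O5 at 2.03 Å at the transition state of the acetoxy member. Setting the reacting atoms of the pair side by side, the two members are about the same in the C8-C7 distance, the charge on C8, the charge on C9, the charge on C7 and the charge on O5, all at the transition state.

At the other end of the diene the bond to read is C9-O5, and here C9-O5 at the transition state of the acetoxy member, 2.03 Å, is longer than that bond at the transition state of the methoxy member, 1.99 Å. As for the place of the saddle point along the path, the transition state is central in both members.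

Then the end of the step, with `CC(=O)O[C@H]1C=CCO[C@H]1C(F)F` on one side and `CO[C@@H]1C=CCO[C@@H]1C(F)F` on the other: the reaction energy in electronic energy between the separate, relaxed molecules of the two sides at ωB97M-V/def2-TZVP//B3LYP-D3(BJ)/def2-SVP in the gas phase for the acetoxy member, -33.1 kcal/mol, is lower than that for the methoxy member, -29.7 kcal/mol.

Finally, the barriers once more: the barrier in electronic energy above the separated molecules at B3LYP-D3(BJ)/def2-SVP in the gas phase for the methoxy member, 20.4 kcal/mol, and that for the acetoxy member, 21.4 kcal/mol, are about the same.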